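`O=c1o[cH:4][cH:8][cH:9][c:1]1F.C[C:5]#[C:6]c1ccccc1>>C[C:5]1=[C:6](c2ccccc2)[C@@H:4]2OC(=O)[C@@:1]1(F)[CH:9]=[CH:8]2`

`O=c1o[cH:4][cH:8][cH:9][c:1]1F.CO[C:6]#[C:5]C>>CO[C:6]1=[C:5](C)[C@:1]2(F)C(=O)O[C@H:4]1[CH:8]=[CH:9]2`

The two reactions shown share their class: either one, taken from left to right as drawn, is a Diels-Alder reaction of a 2-pyrone with an alkyne.

The phenyl member and the methoxy member differ in a single group, the one on C6: a phenyl ring, bound through one of its carbons, in the phenyl member, and a methoxy group, bound through its oxygen, in the methoxy member. On the left-hand side of each reaction stand two separate molecules. One is the same in both members: a fluorinated pyrone, a six-membered ring of one oxygen and five carbons, with a carbonyl carbon between the ring oxygen and C1, fluorine on C1, and hydrogen on C4, C8 and C9. The other is an alkyne whose triple bond joins C5, which bears a methyl group, to C6. On the right-hand side stands one molecule, a bridged bicycle. Its new bonds are C1-C5 and C4-C6. They close a six-membered carbocycle of C1, C5, C6, C4, C8 and C9, and the carbonyl carbon and ring oxygen form a lactone bridge between C1 and C4. None of the drawn connections between atoms is gone. On the right-hand side, C5-C6 and C8-C9 are double bonds, while C1-C9 and C4-C8 are single bonds. The varied group sits on an atom whose bonds change: C6 is an alkyne carbon on the left-hand side, and on the right-hand side an alkene carbon bound to C4 through a new bond.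

The level B3LYP-D3(BJ)/def2-SVP and electronic energy are common to the four reaction energies; two reaction energies within 1.0 kcal/mol of each other are too close to call; otherwise the more negative one is named as the lower; reactants and products keep their gas-phase structures, and the solvent model is applied to these in a single-point calculation; one definition serves both members: right-hand side less left-hand side, taken between the separate, relaxed molecules of the two sides. In the gas phase, -36.3 kcal/mol is computed as the reaction energy of the phenyl member, -43.7 kcal/mol as that of the methoxy member; the methoxy member's reaction energy is the lower of the two, by 7.4 kcal/mol. The phenyl member's reaction energy in a conductor-like polarizable continuum model of toluene amounts to -35.4 kcal/mol, the methoxy member's to -42.8 kcal/mol; the difference comes to 7.4 kcal/mol, and the lower value belongs to the methoxy member. On paper, the methoxy member's reaction forwards and the phenyl member's backwards add up to an exchange, whose energy is the methoxy member's reaction energy less the phenyl member's. As the medium changes, the phenyl member's reaction energy shifts by +0.9 kcal/mol, the methoxy member's by +0.9 kcal/mol: the difference stays at -7.4 kcal/mol, the same to the tenth. For 533 pairs from 315 reactions of the class, 0.3 kcal/mol is the median size of a difference's change, 1.1 kcal/mol that of a reaction energy's shift; in eight pairs out of ten the change is 0.5 kcal/mol or less; a lower member is named in the gas phase in 414 pairs; in the conductor-like model of toluene that member stays lower in 395, gives way in none, and the call is too close in 19; that count includes this pair. If a further pair from the class is to be judged, estimate the difference in the conductor-like model of toluene by the one in the gas phase; eight times out of ten the two lie within 0.5 kcal/mol; of the 414 ranked pairs the ranking survives in 395; single reaction energies are shifted at least twice as much, 1.1 kcal/mol against 0.3 kcal/mol in the median; whether the continuum model is right in itself, these counts do not say. In this pair the difference is the same to the tenth at both settings, within the rule's 0.5 kcal/mol; in the gas phase as in the conductor-like model of toluene, the lower reaction energy belongs to the methoxy member.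

How often such an estimate holds was counted on some computed cases of the class; for further cases it may hold less often.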